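`CC[CH:9]=[C:6]=O.CC(C)C=[C:7]=[O:3]`

Two bonds have to be made, C9-C7 and C6-O3. No bond has to break outright. C9-C6 drops to a single bond, and C7-O3 drops to a single bond. What do these atoms carry in the drawn molecules? In `CC[CH:9]=[C:6]=O`, C9 bears an ethyl group and one hydrogen, and C6 is the middle carbon of the chain, with an oxygen of its own. In `CC(C)C=[C:7]=[O:3]`, C7 is the middle carbon and O3 is its oxygen, while the neighbouring carbon bears an isopropyl group. Each new bond joins an atom of one molecule to an atom of the other: C9 and C6 come from the molecule with the ethyl group, C7 and O3 from the molecule with the isopropyl group.

The drawn product is `CC[C@H:9]1[C:6](=O)[O:3]/[C:7]1=C\C(C)C`. It holds a four-membered ring. Going round that ring, one meets C9, C6, O3 and C7. C6 keeps its own oxygen as a carbonyl group outside the ring, and C7 keeps its double bond to the carbon with the isopropyl group.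

The step drawn here, read from left to right, is a [2+2] cycloaddition of two ketenes to a 4-alkylidene beta-lactone (the diketene type).

A sceptic grants the drawing only what it shows: which atoms end up joined. A height, a place on the path and a sequence all have to come from the calculation. How high is the barrier? Where on the path does the transition state lie? Do the two new bonds change together or one after the other?

Any answer needs its terms fixed beforehand. Barriers are counted from the complex of the two partners; unless something else is named they are given in electronic energy, in the gas phase, at B3LYP-D3(BJ)/def2-SVP. Charges are IAO charges and bond orders are Wiberg bond orders in the IAO basis.

The atoms to watch are the two pairs that have to be joined, C9 with C7 and C6 with O3. At 2% of the stretch of the path in which the bonds change the electronic energy at B3LYP-D3(BJ)/def2-SVP in the gas phase is 8.5 kcal/mol above the complex of the two partners, with C9-C7 at 2.43 Å (bond order 0.10), C6-O3 at 2.83 Å (0.02).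

The next thing to find is the top of the climb. How high is it? The calculation finds a barrier in electronic energy above the complex of the two partners at B3LYP-D3(BJ)/def2-SVP in the gas phase that comes to 20.5 kcal/mol. Beside it stands a barrier in electronic energy above the complex of the two partners at ωB97M-V/def2-TZVP//B3LYP-D3(BJ)/def2-SVP in the gas phase that comes to 20.3 kcal/mol.

Where does that saddle point sit? The transition state comes at 44% of the stretch of the path in which the bonds change, and judged by how far the bond changes have come, the transition state is central. What has to be inspected there is the same two pairs of atoms. At 44% of the stretch of the path in which the bonds change the electronic energy at B3LYP-D3(BJ)/def2-SVP in the gas phase is 20.5 kcal/mol above the complex of the two partners, with C9-C7 at 1.69 Å (bond order 0.67), C6-O3 at 2.44 Å (0.14).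

Now the question of timing, which one place on the path cannot settle alone. Which new bond has come further at the saddle point? C9-C7 is further along than C6-O3 at the transition state. And over the whole stretch? Along the path C6-O3 lags behind C9-C7. C9-C7 reaches half of its change at 35% of the stretch of the path in which the bonds change, and C6-O3 reaches half of its change at 71% of that stretch. Does the path pause at an intermediate on the way? The path runs in one stage.

One more look at the two pairs of atoms remains, near the close of the stretch. At 98% of the stretch of the path in which the bonds change the electronic energy at B3LYP-D3(BJ)/def2-SVP in the gas phase is 10.4 kcal/mol below the complex of the two partners, with C9-C7 at 1.51 Å (bond order 0.96), C6-O3 at 1.45 Å (0.91).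

At 98% of that stretch the path is not yet at its end: the energy there lies 18.3 kcal/mol above the minimum at the product end of the path. The step as a whole has a reaction energy of -28.7 kcal/mol in electronic energy between the minima at the two ends of the path at B3LYP-D3(BJ)/def2-SVP in the gas phase.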